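The forecaster's first thought, on seeing the two structures, was that a three-atom unit would add across a carbon-carbon double bond in one go and close a ring. Let us put the molecules on the board before we follow that thought. For the names we use from here on, partner A is `[CH2:6]=[O+:4][O-:5]`, which bears O4, O5 and C6, and partner B is `O=[N+]([O-])/[CH:9]=[CH:7]/C1CC1`, which bears C7 and C9. As drawn, O4 carries a formal positive charge and O5 a formal negative one, and C6 is a methylene end. On the other molecule, C9 carries the nitro group and C7 carries the cyclopropyl ring. The new bonds are C6-C7 and O5-C9, and the drawn product `O=[N+]([O-])[C@@H]1OOC[C@H]1C1CC1` is a five-membered ring with two oxygen atoms side by side.

Now the reasoning. The forecaster argued that the nitro group would pull electron density out of the alkene. It reasoned that negative charge could settle on the carbon next to the nitro group, and that the carbon with the cyclopropyl ring would be the electrophilic end. From this the forecaster expected the carbon-carbon contact to be the tighter of the two at the saddle point, and it expected the oxygen-carbon contact to be the longer one. On the energy, the forecaster reasoned that such a three-atom partner should be highly reactive, so the climb was expected to be low. It thought that the alkene's conjugation with the nitro group would cost something on top. The forecaster reasoned that making two sigma bonds from a weak partner should release a great deal of energy, so the saddle point was expected to come early on the path.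

We turn to the calculation, geometry at the start. The optimised saddle point, of endo shape, has C6-C7 at 2.37 Å at the transition state. For this carbon-carbon distance, the forecast of 2.15 Å for C6-C7 was 0.22 Å too short. The other contact comes out as O5-C9 at 2.30 Å. The forecast of 2.45 Å for O5-C9 was 0.15 Å too long, which counts as a hit. The guess that the carbon-carbon contact would be the shorter one did not hold, though: C6-C7 comes out longer than O5-C9.

How far have the bonds come at that point? A word on definitions before we answer: the charges are IAO charges and the bond orders are of Wiberg's kind, in the IAO basis, at B3LYP-D3(BJ)/def2-SVP. In those terms C6-C7 stands at 21% of its change in bond order at the transition state, and O5-C9 stands at 16% of its change in bond order. Across the pair, the two forming bonds have made 19% of their change in bond order on average. As to where the saddle point lies along the path, the blind forecast that the transition state would be early holds: the transition state is early.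

That leaves the energy, and we need a convention for it: energies are given in electronic energy at ωB97M-V/def2-TZVP//B3LYP-D3(BJ)/def2-SVP in the gas phase, unless something else is named, and a barrier is counted from the separated molecules. The product side gives us a -69.9 kcal/mol reaction energy in electronic energy between the separate, relaxed molecules of the two sides at ωB97M-V/def2-TZVP//B3LYP-D3(BJ)/def2-SVP in the gas phase. For the saddle point itself the calculation finds a barrier in electronic energy above the separated molecules at ωB97M-V/def2-TZVP//B3LYP-D3(BJ)/def2-SVP in the gas phase that comes to -1.7 kcal/mol. Set against that number, the blind forecast of 8.0 kcal/mol for the barrier in electronic energy above the separated molecules at ωB97M-V/def2-TZVP//B3LYP-D3(BJ)/def2-SVP in the gas phase was 9.7 kcal/mol too high.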